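A: In this step, what changes between the two sides, and what margin do I keep on a further step of its kind?

B: Start with what sits at the reacting atoms in the drawing, `O=[C:5]=[CH2:2].c1coc([C:3]#[CH:4])c1>>O=[C:5]1[CH2:2][CH:4]=[C:3]1c1ccco1`. C2 is a methylene end with two hydrogens, joined by a double bond to C5, and C5 carries the oxygen of the ketene. C3 bears the furan ring, attached through the ring carbon next to the ring oxygen, and C4 bears a single hydrogen. As drawn, from left to right, this step is a [2+2] cycloaddition of a ketene with an alkyne to a cyclobutenone. The left side holds two separate molecules, the ketene `O=[C:5]=[CH2:2]` and the alkyne `c1coc([C:3]#[CH:4])c1`, whose C3-C4 is a triple bond. The right side holds one molecule, the cyclobutenone `O=[C:5]1[CH2:2][CH:4]=[C:3]1c1ccco1`. C2-C4 forms and C5-C3 forms, and these are the two new bonds. No bond is gone outright. C2-C5 drops to a single bond, and C3-C4 is a double bond on the right. In the product, C5 is a ketone carbon with a ring carbon on each side, C2 is a methylene group between two ring carbons, and the furan ring stands on the alkene carbon C3, next to the carbonyl group.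

All energies are electronic energies in the gas phase; by reaction energy is meant the difference between the separate, relaxed molecules of the two sides; one set of geometries, optimised at B3LYP-D3(BJ)/def2-SVP, serves both levels. At M06-2X/def2-TZVP this step's reaction energy is -38.4 kcal/mol; at ωB97M-V/def2-TZVP it is -41.1 kcal/mol; the shift is -2.7 kcal/mol. Among the 76 steps counted for this class, the median shift is -3.7 kcal/mol and eight of ten fall between -4.7 kcal/mol and -2.7 kcal/mol; this step, one of those counted, lies at the upper end of that span. For a further step of this class, the reaction energy at ωB97M-V/def2-TZVP is estimated as the one at M06-2X/def2-TZVP less 3.7 kcal/mol, give or take 1.0 kcal/mol, as far as that span reaches from the median; such a margin covers the move from one level to the other and says nothing of the error left at the second. On this step: -38.4 kcal/mol less 3.7 kcal/mol gives -42.1 kcal/mol; the calculation at ωB97M-V/def2-TZVP has -41.1 kcal/mol, a gap of 1.0 kcal/mol, inside the margin.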